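`[CH2:3]1[CH2:7][CH2:1][CH:5]([CH2:2][CH2:6]1)[C:4](N1C[C@]23CC=CC[C@@]3(CC=CC2)C1)=O`

The saturated ring C5-C1-C7-C3-C6-C2 is the part that moves, and that is the short reply to your question about what stirs in this compound. Here is the whole molecule: `[CH2:3]1[CH2:7][CH2:1][CH:5]([CH2:2][CH2:6]1)[C:4](N1C[C@]23CC=CC[C@@]3(CC=CC2)C1)=O`. The neural network potential OrbMol v2 gave the geometries and energies. Now take the moving ring and ask what kind of event this is. No bond forms or breaks: this is a cyclohexane ring moving out of its chair. Look next at what sits on that ring. C1, C7, C3, C6 and C2 are plain methylene groups, carrying only hydrogens. C5 is the one branching point: it is bonded to C1 and C2 in the ring and, outside it, to the carbonyl carbon C4. C4 is bonded in turn to a ring nitrogen. That nitrogen belongs to a five-membered ring, which shares its two quaternary carbons with a pair of six-membered rings, each holding one carbon-carbon double bond. All of that cage is tied to the moving ring through the single bond C4-C5.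

The drawing leaves some things open. Which chair does the ring start from? What shape does it reach, and how far does its puckering go? What does the step cost? The chair is the one in which C4 on C5 is equatorial. From the chair the ring passes to a twist-boat. The ring's puckering amplitude goes from 0.58 Å in the chair to 0.58 Å in the transition state and to 0.78 Å in the twist-boat. The zero is the starting form, with gas-phase electronic energy, where nothing else is named. Leaving the chair costs an 11.0 kcal/mol barrier in electronic energy. One starting conformer underlies the barrier. The same step carries a free energy barrier of 11.1 kcal/mol at 298 K (Grimme's treatment of low modes). The potential mimics ωB97M-V with def2-TZVPD. Counted from the start, the final form is 5.5 kcal/mol higher in electronic energy. From the twist-boat, the transition state lies 5.5 kcal/mol in electronic energy for the reverse step. The free energy of the step at 298 K comes to 5.4 kcal/mol. This is the first leg of a ring inversion; the way on to the other chair was not computed.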